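The forecaster could see the drawn structures and the bonds that change; it could see no energy, no length and no charge of the calculation. The reaction as drawn is `C[CH2:2][C:6](=[O:7])[CH:10](O)[OH:9]>>O[CH:10]=[O:9].C/[CH:2]=[CH:6]/[OH:7]`.

What do the structures themselves say? In the reactant, C10 carries two hydroxyl groups, one of them O9-H9, and is joined to the carbonyl carbon C6. On the other side of C6 stands C2, which carries H2 and a methyl group. Two bonds form, O7-H9 and C6-H2, and three break, O9-H9, C10-C6 and C2-H2. C10-O9 rises to a double bond, C2-C6 rises to a double bond, and C6-O7 drops to a single bond. C10 leaves as formic acid, and the rest becomes an enol.

What should all this cost? The forecaster reasoned that the transfer of H9 from O9 to O7 would run through a tight cyclic array with poor angles at the moving hydrogen. The forecaster judged that the shift of H2 from C2 to C6 would be costly on its own. The forecaster thought that one event coupling these transfers to the cleavage of C10-C6 would have to pay for all the distortions at once. It expected only partial compensation from the new carbonyl of the formic acid and the conjugation of the enol.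

What should the transition state look like? The forecaster reasoned that C10-C6 should be extended and still unsevered, since the departing fragment would need to stay where H9 could reach O7. The forecaster pictured C6-H2 as partly made, with H2 bridging C2 and C6. The forecaster concluded that the transition state would be central, with bond breaking and bond forming both partly advanced.

How high is the climb? What follows is electronic energy at ωB97M-V/def2-TZVP on geometries from B3LYP-D3(BJ)/def2-SVP in the gas phase wherever nothing else is named, with each barrier counted from the minimum at the reactant end of the path. The barrier in electronic energy above the minimum at the reactant end of the path in the gas phase, always with the saddle point and the minima on both sides as optimised at B3LYP-D3(BJ)/def2-SVP, comes to 73.4 kcal/mol at B3LYP-D3(BJ)/def2-SVP, 78.9 kcal/mol at M06-2X/def2-TZVP and 79.1 kcal/mol at ωB97M-V/def2-TZVP. The blind forecast of 68.0 kcal/mol for the barrier in electronic energy above the minimum at the reactant end of the path at ωB97M-V/def2-TZVP//B3LYP-D3(BJ)/def2-SVP in the gas phase was 11.1 kcal/mol too low.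

What separates the two ends of the path? Between them stands a 7.7 kcal/mol reaction energy in electronic energy between the minima at the two ends of the path at ωB97M-V/def2-TZVP//B3LYP-D3(BJ)/def2-SVP in the gas phase.

What do the two bonds with a forecast length come to? For the carbon-carbon bond that breaks, the path has C10-C6 at 1.55 Å at the reactant end of the path and C10-C6 at 1.77 Å at the transition state. The forecast of 2.00 Å for C10-C6 was 0.23 Å too long. For the bond that forms at C6, the path has C6-H2 at 1.10 Å at the product end of the path and C6-H2 at 1.16 Å at the transition state. The forecast of 1.40 Å for C6-H2 was 0.24 Å too long.

How far has each bond come at the transition state? Here by bond order is meant the Wiberg bond order in the IAO basis, by charge the IAO charge, at B3LYP-D3(BJ)/def2-SVP. C2-H2 has made 79% of its change in bond order at the transition state, and C6-H2 has made 72% of its change in bond order. C10-C6 has made 31% of its change in bond order. O9-H9 has made 21% of its change in bond order, and O7-H9 has made 20% of its change in bond order. Along the path O9-H9 and O7-H9 change together, and along the path C2-H2 changes before O9-H9. The bond order of C10-C6 at the transition state, 0.63, is larger than that of C2-H2, 0.20. At C6, the carbon that receives H2, the path has a charge of 0.35 e on C6 at the reactant end of the path and a charge of 0.08 e on C6 at the transition state. On average the several forming and breaking bonds stand at 44% of their change in bond order. The blind forecast that the transition state would be central holds: the saddle point is central.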